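The forecaster thought first about the ring and its three nitrogens, and it thought next about the carbonate on the alkene. The step as drawn is `[cH:6]1[cH:4][n:2][n:7][cH:10][n:11]1.COC(=O)O[CH:5]=[CH2:9]>>COC(=O)O[C@H:5]1[C@@H:10]2[N:7]=[N:2][C@@H:4]([CH:6]=[N:11]2)[CH2:9]1`. The step drawn here, read from left to right, is a Diels-Alder reaction of an azine with an alkene. In this step, partner A is `[cH:6]1[cH:4][n:2][n:7][cH:10][n:11]1`, which bears N2, C4, C6, N7, C10 and N11, and partner B is `[CH2:9]=[CH:5]OC(=O)OC`, which bears C5 and C9.

Start with what the drawing itself gives. C10 sits between N7 and N11 in the six-membered ring, and C4 sits between N2 and C6. C5 bears the carbonate oxygen, and C9 is the terminal carbon of the alkene. Two bonds form, C4-C9 and C10-C5. N2-N7 rises to a double bond, and so does C6-N11, while C9-C5 drops to a single bond. The product is a bicycle with C4 and C10 as its bridgeheads. N2 and N7 make up one bridge, C6 and N11 a second, and C5 and C9 the third. The carbonate stays on C5.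

The forecaster reasoned that C9 should be the nucleophilic end of the alkene. It judged C5 to be the weaker donor. The forecaster mistook the carbon between two nitrogens for the most electrophilic position of the ring, which in this azine is C6. It expected C4 to be the less electrophilic ring carbon. The forecaster concluded that the nucleophilic end of the alkene should dominate. It expected C4-C9 to be the shorter new bond at the transition state and C10-C5 to trail it.

The height of the barrier came from two other lines of thought. The forecaster argued that the carbonate oxygen shares its lone pair with the carbonyl, so the alkene should be a mediocre donor. The forecaster reasoned that the ring must give up its stabilisation and that the bridged product should repay only some of that cost. It expected both points to push the barrier up. The forecaster expected both new bonds to be long still at the transition state, and it judged that transition state to be early.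

Now to the calculation. The saddle point carries a single imaginary frequency of 541i cm-1. Its geometry has C4-C9 measuring 2.04 Å at the transition state. The forecast of 2.18 Å for C4-C9 is 0.14 Å longer than the calculated value and counts as a hit. At the other ring carbon the optimised structure shows C10-C5 measuring 2.20 Å. The forecast of 2.45 Å for C10-C5 is 0.25 Å longer than the calculated value.

Lengths alone leave open how far each bond has come. For that question, bond orders are Wiberg bond orders in the IAO basis and charges are IAO charges, at B3LYP-D3(BJ)/def2-SVP. The two new links appear as C4-C9 with a bond order of 0.47 at the transition state and C10-C5 with a bond order of 0.36. C4-C9 has made 49% of its change in bond order, and C10-C5 has made 39% of its change in bond order. On average the two forming bonds stand at 44% of their change in bond order. As for the look of the saddle point, the blind forecast that the transition state would be early does not hold: this is a central transition state. Along the path the bonds change in one stage.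

The old framework tells its part at the same point of the path. Inside the ring stand N2-N7 with a bond order of 1.64 at the transition state and C6-N11 with a bond order of 1.63, the two links drawn double in the product. Then there is C9-C5 with a bond order of 1.42 at the transition state, the old double bond of partner B.

What remains is the price of reaching this geometry. For the energies, unless something else is named, barriers are counted from the separated molecules and given in free energy (harmonic, 1 M), in the gas phase, at ωB97M-V/def2-TZVP//B3LYP-D3(BJ)/def2-SVP. The ring pays first, with 24.5 kcal/mol of electronic energy to distort partner A into its transition-state shape at B3LYP-D3(BJ)/def2-SVP in the gas phase. The alkene partner pays 12.7 kcal/mol of electronic energy to distort partner B into its transition-state shape at B3LYP-D3(BJ)/def2-SVP in the gas phase. Against these costs stands an electronic interaction energy of -20.4 kcal/mol between the two distorted partners at the transition state at B3LYP-D3(BJ)/def2-SVP in the gas phase. The 24.5 kcal/mol of electronic energy to distort partner A, the 12.7 kcal/mol of electronic energy to distort partner B and the electronic interaction energy of -20.4 kcal/mol between them add up to the barrier of 16.8 kcal/mol in electronic energy above the separated molecules at B3LYP-D3(BJ)/def2-SVP in the gas phase. The climb comes out as a 34.0 kcal/mol barrier above the separated molecules, in free energy (harmonic, 1 M) at ωB97M-V/def2-TZVP//B3LYP-D3(BJ)/def2-SVP in the gas phase. The blind forecast of 30.0 kcal/mol for the barrier in free energy (harmonic, 1 M) above the separated molecules at ωB97M-V/def2-TZVP//B3LYP-D3(BJ)/def2-SVP in the gas phase lies 4.0 kcal/mol under the calculated value.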